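`CC(C)[C:2](=O)[O:6]/[C:4](C)=[CH:8]\[C:5](C(F)(F)F)=[O:9]`

The bond O9-C2 has to form and the bond O6-C2 has to break. In the reactant `CC(C)[C:2](=O)[O:6]/[C:4](C)=[CH:8]\[C:5](C(F)(F)F)=[O:9]`, O6 links the acyl carbon C2 to C4, and C4 carries a methyl group and a double bond to C8. C8 is joined to C5, which carries the trifluoromethyl group and a double bond to the oxygen O9. The acyl group, an isopropyl group on the carbonyl carbon C2, therefore has to pass from O6 to O9 within one molecule.

The chain between the two oxygens changes in the same step: C5-C8 rises to a double bond and C4-O6 rises to a double bond, while O9-C5 drops to a single bond and C8-C4 drops to a single bond. The drawn product is `C[C:4](=[O:6])/[CH:8]=[C:5](\[O:9][C:2](=O)C(C)C)C(F)(F)F`, with the acyl group on O9 and a ketone carbonyl at C4.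

The saddle point of this shift and the minima on both sides were optimised at B3LYP-D3(BJ)/def2-SVP in the gas phase. Every other level here is a single point on those geometries. How high is the barrier at the geometry's own level, and what number does each of the other levels give for this one saddle point? What energy separates the two isomers at each level? How far do the barriers differ from level to level?

Unless something else is named, an energy here is an electronic energy at B3LYP-D3(BJ)/def2-SVP in the gas phase, and a barrier is counted from the reactant at its lowest located minimum. The geometry's own level gives the acyl shift a barrier of 12.4 kcal/mol in electronic energy above the reactant at its lowest located minimum at B3LYP-D3(BJ)/def2-SVP in the gas phase. A first single point on these structures yields a barrier of 13.1 kcal/mol in electronic energy above the reactant at its lowest located minimum at PBE0-D3(BJ)/def2-SVP//B3LYP-D3(BJ)/def2-SVP in the gas phase. The second puts the same saddle point at a barrier of 16.5 kcal/mol in electronic energy above the reactant at its lowest located minimum at M06-2X/6-311+G(d,p)//B3LYP-D3(BJ)/def2-SVP in the gas phase. The third yields a barrier of 15.1 kcal/mol in electronic energy above the reactant at its lowest located minimum at ωB97X-D/6-311+G(d,p)//B3LYP-D3(BJ)/def2-SVP in the gas phase.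

Now the two ends of the step. The exchange of the acyl position carries a reaction energy in electronic energy between the separate, relaxed molecules of the two sides at B3LYP-D3(BJ)/def2-SVP in the gas phase that comes to -0.1 kcal/mol. The first single point gives a reaction energy in electronic energy between the separate, relaxed molecules of the two sides at PBE0-D3(BJ)/def2-SVP//B3LYP-D3(BJ)/def2-SVP in the gas phase that comes to 0.0 kcal/mol. For the second, the calculation has a reaction energy in electronic energy between the separate, relaxed molecules of the two sides at M06-2X/6-311+G(d,p)//B3LYP-D3(BJ)/def2-SVP in the gas phase that comes to -0.2 kcal/mol. The third gives a reaction energy in electronic energy between the separate, relaxed molecules of the two sides at ωB97X-D/6-311+G(d,p)//B3LYP-D3(BJ)/def2-SVP in the gas phase that comes to 0.1 kcal/mol.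

That leaves the distance of each single point from the geometry's own level, taken in the same sequence. For the first, going from B3LYP-D3(BJ)/def2-SVP to PBE0-D3(BJ)/def2-SVP//B3LYP-D3(BJ)/def2-SVP, in electronic energy in the gas phase, moves the barrier, counted from the reactant at its lowest located minimum, by 0.7 kcal/mol, which counts as about the same. For the second, going from B3LYP-D3(BJ)/def2-SVP to M06-2X/6-311+G(d,p)//B3LYP-D3(BJ)/def2-SVP, in electronic energy in the gas phase, raises the barrier, counted from the reactant at its lowest located minimum, by 4.1 kcal/mol. For the third, going from B3LYP-D3(BJ)/def2-SVP to ωB97X-D/6-311+G(d,p)//B3LYP-D3(BJ)/def2-SVP, in electronic energy in the gas phase, raises the barrier, counted from the reactant at its lowest located minimum, by 2.7 kcal/mol.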